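Question: follow the transfer of a methyl group from `CC[N+](C)(C)C` to `[SH-]` along its reaction path, and say where the transition state lies and how high the barrier is.

Answer. At the reactant end of the path two species lie side by side. One is the anion `[SH-:8]`, a sulfur atom S8 that carries one hydrogen and the negative formal charge. The other is the cation `CC[N+:4](C)(C)[CH3:7]`, in which the nitrogen N4 carries the positive formal charge and four carbon substituents: one ethyl group and three methyl groups. C7 is the carbon of one of these methyl groups. On the product side stand `[SH:8][CH3:7]` and `CC[N:4](C)C`, both without formal charge. Reading the two sides against each other, two bonds change and nothing else does. S8-C7 forms, which gives the thiol. C7-N4 breaks, which sets free the amine with its ethyl group and its two remaining methyl groups. C7 keeps its three hydrogens throughout, so the methyl group passes as a whole from nitrogen to sulfur.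

Three things are open. Does the path pass through an intermediate? Where on the path does the transition state lie? How high is the barrier?

Some conventions are needed for what comes next. On the bookkeeping of the electrons, the charges are IAO charges and the bond orders are of Wiberg's kind, in the IAO basis. On the energies, barriers are counted from the complex of the two partners; the geometries were optimised in that medium too; unless something else is named they are given in electronic energy, in a conductor-like polarizable continuum model of acetonitrile, at B3LYP-D3(BJ)/ma-def2-SVP (with p functions on hydrogen).

The shape of the path is the opening matter, and here the path has a single stage. There is thus one saddle point to look for between the two ends.

The place to look at now is the middle of the stretch, where C7 stands between its two neighbours, sulfur on one side and nitrogen on the other. What matters there is the pair of distances to C7 and the bond order that goes with each. In the calculation, at 50% of the stretch of the path in which the bonds change the electronic energy at B3LYP-D3(BJ)/ma-def2-SVP (with p functions on hydrogen) in a conductor-like polarizable continuum model of acetonitrile is 27.2 kcal/mol above the complex of the two partners, with S8-C7 at 2.42 Å (bond order 0.50), C7-N4 at 2.06 Å (0.41).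

How does this point relate to the saddle point? According to the computed path, the transition state lies at 52% of the stretch of the path in which the bonds change. As for its character, judged by how far the bond changes have come, the transition state is central.

Each of the two bonds also has its own mark along the stretch. For the bond to sulfur, S8-C7 is half changed at 51% of the stretch of the path in which the bonds change. For the bond to nitrogen, C7-N4 is half changed at 45% of that stretch.

Next comes the height of the climb. The path's own level yields a barrier in electronic energy above the complex of the two partners at B3LYP-D3(BJ)/ma-def2-SVP (with p functions on hydrogen) in a conductor-like polarizable continuum model of acetonitrile that comes to 27.2 kcal/mol. On the same geometries, a second functional returns a barrier in electronic energy above the complex of the two partners at ωB97M-V/def2-TZVP//B3LYP-D3(BJ)/ma-def2-SVP (with p functions on hydrogen) in a conductor-like polarizable continuum model of acetonitrile that comes to 29.7 kcal/mol.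

What remains is the product end of the stretch. The things to look at there are the distance from C7 to the departing nitrogen, the length of the bond to sulfur, and the energy of the pair of neutral molecules as they stand at that point. The optimised path shows that at 100% of the stretch of the path in which the bonds change the electronic energy at B3LYP-D3(BJ)/ma-def2-SVP (with p functions on hydrogen) in a conductor-like polarizable continuum model of acetonitrile is 10.0 kcal/mol above the complex of the two partners, with S8-C7 at 1.93 Å (bond order 0.96), C7-N4 at 2.55 Å (0.04).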